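A: I have a nitrile sulfide and a chlorinated alkyne here. What happens between them, and how high is the barrier on the way to the ring?

B: Start with the drawing, `CC(=O)Oc1ccc([C:1]#[N+:3][S-:2])cc1.Cl[C:5]#[CH:4]>>CC(=O)Oc1ccc(-[c:1]2[n:3][s:2][c:5](Cl)[cH:4]2)cc1`, and read off what sits on each reacting atom. On the left, C1 carries a benzene ring, and para to C1 on that ring sits an acetate ester group, joined through its oxygen. C1 is triple-bonded to N3, which bears a formal plus charge. N3 is joined to S2, which bears a formal minus charge and carries nothing else. In the alkyne, C5 carries the chlorine and C4 carries a hydrogen, so each end of that triple bond has one substituent.

Now compare the right-hand side. The product holds a five-membered ring of three carbons, one nitrogen and one sulfur. The aryl group stays on C1, the chlorine stays on C5 and the hydrogen stays on C4. Every atom of both partners ends up in the product, and the ester group takes no part in the drawn changes. Two bonds form: C1-C4 forms between the aryl-bearing carbon and the hydrogen-bearing carbon, and S2-C5 forms between the sulfur and the chlorine-bearing carbon. C1-N3 and C4-C5 are drawn as triple bonds on the left and stand as ring bonds on the right. As drawn, from left to right, this step is a 1,3-dipolar cycloaddition of a nitrile sulfide to an alkyne.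

Two conventions come next, to keep the numbers clear. For the energies, unless something else is named, an energy here is an electronic energy at B3LYP-D3(BJ)/def2-SVP in the gas phase, and a barrier is counted from the complex of the two partners. For the bonds, by bond order is meant the Wiberg bond order in the IAO basis, by charge the IAO charge.

The drawing leaves the rest to the calculation, so let us go along the path from the reactant end. Where on the path does the transition state lie? The transition state lies at 22% of the stretch of the path in which the bonds change. Judged by how far the bond changes have come, the transition state is early. How high does the energy stand there? The calculation gives a barrier of 16.7 kcal/mol in electronic energy above the complex of the two partners at B3LYP-D3(BJ)/def2-SVP in the gas phase. Right beside it stands a barrier of 19.3 kcal/mol in electronic energy above the complex of the two partners at ωB97M-V/def2-TZVP//B3LYP-D3(BJ)/def2-SVP in the gas phase. The path runs in one stage.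

Now look at C1 and C4, and at S2 and C5. How far apart do they stand? 25% into the stretch of the path in which the bonds change, the electronic energy at B3LYP-D3(BJ)/def2-SVP in the gas phase stands at 16.5 kcal/mol above the complex of the two partners; C1-C4 is 2.27 Å long (bond order 0.27), S2-C5 is 2.73 Å long (0.24).

Stay with the same atoms, C1 with C4 and S2 with C5, and go on along the path. How far apart are they now? 96% into that stretch the energy stands at -61.8 kcal/mol; C1-C4 is 1.49 Å long (bond order 1.17), S2-C5 is 1.92 Å long (1.04). At 96% of that stretch the path is not yet at its end: the energy there lies 14.2 kcal/mol above the minimum at the product end of the path. The step comes out with a -76.0 kcal/mol reaction energy in electronic energy between the minima at the two ends of the path at B3LYP-D3(BJ)/def2-SVP in the gas phase.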